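`C[B:2](C)[CH2:8][C:3](c1ccc(C#N)cc1)=[O:4]`

Two methyl groups and the methylene carbon C8 sit on boron B2 in the reactant `C[B:2](C)[CH2:8][C:3](c1ccc(C#N)cc1)=[O:4]`, and C8 is joined to the carbonyl carbon C3, which bears the oxygen O4 and a benzene ring with a cyano group para to C3. The product as drawn is `C[B:2](C)[O:4][C:3](c1ccc(C#N)cc1)=[CH2:8]`. The step drawn here, read from left to right, is a 1,3-shift of boron from carbon to oxygen in an alpha-boryl ketone.

In the reactant B2 is three-coordinate and bound to three carbons. O4 is terminal, bound to C3 alone by a double bond. C8 bears two hydrogens, B2 and C3, while C3 bears C8, O4 and one carbon of the benzene ring. B2 and O4 stand apart in the reactant, linked through a chain of four atoms that runs from B2 through C8 and C3 to O4. Both sides of the reaction hold the same atoms, and the molecule carries no formal charge on either side. One bond forms, one breaks, and two others change their order. B2-O4 forms and B2-C8 breaks. C8-C3 rises to a double bond, and C3-O4 drops to a single bond. The two methyl groups on B2, the two hydrogens on C8, the benzene ring and its cyano group are drawn alike on both sides. What is new in the product is the link from boron to oxygen: B2 now bears O4 beside its two methyl groups, O4 joins B2 to C3, and C8 is a terminal methylene carbon doubly bonded to C3.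

Both barriers are electronic energies in the gas phase, counted from the reactant at its lowest located minimum, on geometries from B3LYP-D3(BJ)/def2-SVP. -0.7 kcal/mol: by so much this step's barrier moves from B3LYP-D3(BJ)/def2-SVP, 10.0 kcal/mol, to ωB97M-V/def2-TZVP, 9.3 kcal/mol. Over 41 steps of the class, computed alike, that change has a median of -1.8 kcal/mol; its middle eight tenths run from -2.7 kcal/mol to -0.8 kcal/mol: this step lies over the upper end of that span. For a next step of this class computed alike: add the class's median to the barrier at B3LYP-D3(BJ)/def2-SVP and allow for 1.0 kcal/mol: in eight of ten or more of these steps the sum lay that near the barrier at ωB97M-V/def2-TZVP. For this step the sum did not come within the allowance: 8.2 kcal/mol, 1.1 kcal/mol from its barrier at ωB97M-V/def2-TZVP; taken as it is, the barrier at B3LYP-D3(BJ)/def2-SVP misses that at ωB97M-V/def2-TZVP by 0.7 kcal/mol; this step is itself among the 41 steps counted.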